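Question: which bonds change in the step `O=[C:4](O)[NH2:2].C[CH:8]=[CH2:5]>>C[CH:8]([C:4](=O)O)[CH2:5][NH2:2]`, and how high is its barrier? In carbamic acid, C4 is a carbonyl carbon that bears a doubly bonded oxygen, a hydroxyl group and the amino group, whose nitrogen is N2. In propene, C8 bears a methyl group and one hydrogen, and C5 is the methylene end of the double bond. This step is classed by the bonds that change in it: a carbon-carbon bond forms, a carbon-nitrogen bond forms, a carbon-nitrogen bond breaks and a carbon-carbon double bond becomes a single bond; the other members are steps that start from two molecules, taken from a public data set and computed anew, that share this pattern. The sorting looks at the changing bonds and at which of them share an atom, at nothing beyond in the molecules; the members hold up to 10 non-hydrogen atoms. The bond that breaks, C4-N2, is the one link between the amino group and the carbonyl carbon. N2 forms its new bond to C5, the methylene end, and C4 forms its new bond to C8, the carbon with the methyl group. C8-C5 drops to a single bond. At the saddle point the reacting atoms C4, N2, C5 and C8 form a ring of four atoms. The product, `C[CH:8]([CH2:5][NH2:2])[C:4](=O)O`, is an amino acid whose new bonds are C8-C4 and C5-N2: C8 now bears the carboxylic acid group, the methyl group, one hydrogen and C5; C5 now bears the amino group and two hydrogens; and C4, with its doubly bonded oxygen and hydroxyl group, has become the carbon of that carboxylic acid group. The two barriers are taken from the separated molecules; one level serves throughout, B3LYP-D3(BJ)/def2-SVP, for geometries and harmonic frequencies too; free energies are for ideal gases at 1 atm each, 298.15 K; in this class two molecules meet at the saddle point. To reach a free energy of activation the electronic barrier is corrected for zero-point energy, for thermal enthalpy and, through minus the temperature times its change, for entropy. This step's barrier goes from 56.3 kcal/mol in electronic energy to 69.7 kcal/mol in free energy: by +13.4 kcal/mol. +13.4 kcal/mol is the entropy term by itself: where two molecules moved and turned freely, one unit does so at the saddle point, and the rest has become vibration. +14.1 kcal/mol is the median correction over 210 of the class's steps, and +12.6 kcal/mol to +15.5 kcal/mol holds four in five of them; the step told here lies inside that range. An estimate for a further step of the class: its electronic barrier and 14.1 kcal/mol on top, give or take 1.5 kcal/mol; at least four counted steps in five bear that out. Here: 56.3 kcal/mol plus 14.1 kcal/mol makes 70.4 kcal/mol, against 69.7 kcal/mol computed: 0.7 kcal/mol apart, inside the margin.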